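How high is the barrier of this step, and which number should I call the barrier?

Begin with the groups on the ring atoms as drawn: `CC[c:6]1[n:5][n:1](CC)[c:7](=O)[o:8]1>>CC[C:6]#[N+:5][N-:1]CC.O=[C:7]=[O:8]`. The ring has five atoms: C6, N5, N1, C7 and O8. C6 carries an ethyl group, N1 carries the second ethyl group, and C7 carries a doubly bonded oxygen. The bonds C6-O8 and N1-C7 break, and C7 leaves with both of its oxygens as carbon dioxide. The step drawn here, read from left to right, is a loss of carbon dioxide from a 1,3,4-oxadiazol-2(3H)-one to a nitrile imine.

Before any calculation, a forecaster looked at these structures. The forecaster reasoned that two things would make the step hard. It thought the ring must give up some delocalization and that the nitrile imine would be a high-energy species with modest help from two simple alkyl groups. The forecaster argued that the great stability of carbon dioxide would make the fragmentation feasible. It expected the step to stay uphill in electronic energy, since the reverse addition should release energy.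

Now we can turn to the calculation, and here the level is ωB97M-V/def2-TZVP//B3LYP-D3(BJ)/def2-SVP in the gas phase, energies are told in electronic energy and a barrier is measured from the reactant at its lowest located minimum, save where something else is named. For the saddle point, the calculation gives a barrier of 59.3 kcal/mol at ωB97M-V/def2-TZVP//B3LYP-D3(BJ)/def2-SVP in the gas phase, in electronic energy, above the reactant at its lowest located minimum. As for the height of that climb, the blind forecast of 42.0 kcal/mol for the barrier in electronic energy above the reactant at its lowest located minimum at ωB97M-V/def2-TZVP//B3LYP-D3(BJ)/def2-SVP in the gas phase was 17.3 kcal/mol too low.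

Your second question needs the kinds of energy, taken one at a time. The next one brings a barrier of 56.1 kcal/mol at ωB97M-V/def2-TZVP//B3LYP-D3(BJ)/def2-SVP in the gas phase, in electronic energy with zero-point energy, above the reactant at its lowest located minimum. The enthalpy of activation is the enthalpy difference between the saddle point and the reactant. Here the step has a barrier of 56.8 kcal/mol at ωB97M-V/def2-TZVP//B3LYP-D3(BJ)/def2-SVP in the gas phase, in enthalpy, above the reactant at its lowest located minimum. Free energy comes next, with a barrier of 54.7 kcal/mol at ωB97M-V/def2-TZVP//B3LYP-D3(BJ)/def2-SVP in the gas phase, in free energy (harmonic, 1 atm), above the reactant at its lowest located minimum and, on the other standard state, a barrier of 54.7 kcal/mol at ωB97M-V/def2-TZVP//B3LYP-D3(BJ)/def2-SVP in the gas phase, in free energy (harmonic, 1 M), above the reactant at its lowest located minimum. The treatment of the low modes then brings a barrier of 55.2 kcal/mol at ωB97M-V/def2-TZVP//B3LYP-D3(BJ)/def2-SVP in the gas phase, in free energy (low modes after Grimme, 1 atm), above the reactant at its lowest located minimum, and the other standard state brings a barrier of 55.2 kcal/mol at ωB97M-V/def2-TZVP//B3LYP-D3(BJ)/def2-SVP in the gas phase, in free energy (low modes after Grimme, 1 M), above the reactant at its lowest located minimum.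

The structures can also stay fixed while the method changes: keeping the structures of the saddle point and of the minima on both sides as B3LYP-D3(BJ)/def2-SVP gave them, the barrier in electronic energy above the reactant at its lowest located minimum in the gas phase is 54.0 kcal/mol at B3LYP-D3(BJ)/def2-SVP, 55.0 kcal/mol at B3LYP-D3(BJ)/6-31G(d), 57.0 kcal/mol at M06-2X/6-311+G(d,p), 60.6 kcal/mol at ωB97X-D/def2-SVP and 59.3 kcal/mol at ωB97M-V/def2-TZVP. Now take these pair by pair. With B3LYP-D3(BJ)/def2-SVP as the reference, B3LYP-D3(BJ)/6-31G(d)//B3LYP-D3(BJ)/def2-SVP moves the barrier, counted from the reactant at its lowest located minimum, by no more than 1.0 kcal/mol, in electronic energy in the gas phase: the two values count as about the same. With B3LYP-D3(BJ)/def2-SVP as the reference, M06-2X/6-311+G(d,p)//B3LYP-D3(BJ)/def2-SVP gives a barrier, counted from the reactant at its lowest located minimum, that is 3.0 kcal/mol higher, in electronic energy in the gas phase. With B3LYP-D3(BJ)/def2-SVP as the reference, ωB97X-D/def2-SVP//B3LYP-D3(BJ)/def2-SVP gives a barrier, counted from the reactant at its lowest located minimum, that is 6.6 kcal/mol higher, in electronic energy in the gas phase.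

Last comes where the step leads. The path has a 49.6 kcal/mol reaction energy at ωB97M-V/def2-TZVP//B3LYP-D3(BJ)/def2-SVP in the gas phase, in electronic energy, between the minima at the two ends of the path. It also has a 43.4 kcal/mol reaction energy at B3LYP-D3(BJ)/def2-SVP in the gas phase, in electronic energy, between the minima at the two ends of the path. The fragments have a 54.3 kcal/mol reaction energy at ωB97M-V/def2-TZVP//B3LYP-D3(BJ)/def2-SVP in the gas phase, in electronic energy, between the separate, relaxed molecules of the two sides. The blind forecast of 28.0 kcal/mol for the reaction energy in electronic energy between the separate, relaxed molecules of the two sides at ωB97M-V/def2-TZVP//B3LYP-D3(BJ)/def2-SVP in the gas phase was 26.3 kcal/mol too low.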